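The reacting atoms lie along one carbon chain, drawn as `FC(=C\c1ccccc1)/[CH:2]=[CH:5]\[CH:1]=[CH:4]/[CH3:7]>>F/C(=C\c1ccccc1)[CH2:2]/[CH:5]=[CH:1]\[CH:4]=[CH2:7]`. C7 is a methyl carbon on C4, and H7 is one of its three hydrogens. C4 is doubly bonded to C1, C1 is singly bonded to C5, and C5 is doubly bonded to C2. C2, the receiving carbon, carries the fluorine-bearing alkene carbon, and the other carbon of that alkene carries the phenyl ring. The step drawn here, read from left to right, is a [1,5]-sigmatropic hydrogen shift. H7-C7 breaks and H7-C2 forms. C7-C4 rises to a double bond, and C1-C5 rises to a double bond. C4-C1 drops to a single bond, and C5-C2 drops to a single bond. In the product, C7 is a terminal methylene carbon and C2 is a methylene group between the two unsaturated parts.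

From the structures one would expect the barrier to depend mainly on the cost of stretching H7-C7 while the bond to C2 is only partly formed, along with some loss of pi bonding in the cyclic array. The forecaster reasoned that the fluorine atom and the phenyl ring should stabilise the conjugated reactant more than the transition state, and that the barrier should lie above the value for a plain pentadiene. The forecaster expected the reaction to be uphill, because conjugation along the whole chain would be lost and a disubstituted internal alkene would give way to a monosubstituted terminal one.

The level is ωB97M-V/def2-TZVP//B3LYP-D3(BJ)/def2-SVP in the gas phase and the energies are given in electronic energy, unless something else is named; a barrier is counted from the reactant at its lowest located minimum. For the climb to the saddle point, the calculation gives a barrier in electronic energy above the reactant at its lowest located minimum at ωB97M-V/def2-TZVP//B3LYP-D3(BJ)/def2-SVP in the gas phase that comes to 40.6 kcal/mol. The blind forecast of 36.0 kcal/mol for the barrier in electronic energy above the reactant at its lowest located minimum at ωB97M-V/def2-TZVP//B3LYP-D3(BJ)/def2-SVP in the gas phase lies 4.6 kcal/mol under the calculated value.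

This bare electronic energy is the starting point for the other kinds of energy. Zero-point energy comes next, and the computed result is a barrier in electronic energy with zero-point energy above the reactant at its lowest located minimum at ωB97M-V/def2-TZVP//B3LYP-D3(BJ)/def2-SVP in the gas phase that comes to 37.5 kcal/mol. Going from electronic energy to electronic energy with zero-point energy at B3LYP-D3(BJ)/def2-SVP in the gas phase lowers the barrier, counted from the reactant at its lowest located minimum, by 3.1 kcal/mol. Enthalpy then brings a barrier in enthalpy above the reactant at its lowest located minimum at ωB97M-V/def2-TZVP//B3LYP-D3(BJ)/def2-SVP in the gas phase that comes to 36.7 kcal/mol. Going from electronic energy to enthalpy at B3LYP-D3(BJ)/def2-SVP in the gas phase lowers the barrier, counted from the reactant at its lowest located minimum, by 3.9 kcal/mol. The harmonic free energy yields a barrier in free energy (harmonic, 1 atm) above the reactant at its lowest located minimum at ωB97M-V/def2-TZVP//B3LYP-D3(BJ)/def2-SVP in the gas phase that comes to 38.7 kcal/mol. Going from electronic energy to free energy (harmonic, 1 atm) at B3LYP-D3(BJ)/def2-SVP in the gas phase lowers the barrier, counted from the reactant at its lowest located minimum, by 1.9 kcal/mol. With the low modes treated after Grimme, the same saddle point has a barrier in free energy (low modes after Grimme, 1 atm) above the reactant at its lowest located minimum at ωB97M-V/def2-TZVP//B3LYP-D3(BJ)/def2-SVP in the gas phase that comes to 38.5 kcal/mol.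

The standard state of a free energy names the reference at which each species is counted, a fixed pressure for a gas and a fixed concentration for a dissolved species. On the molar standard state, the two treatments of the modes give a barrier in free energy (harmonic, 1 M) above the reactant at its lowest located minimum at ωB97M-V/def2-TZVP//B3LYP-D3(BJ)/def2-SVP in the gas phase that comes to 38.7 kcal/mol and a barrier in free energy (low modes after Grimme, 1 M) above the reactant at its lowest located minimum at ωB97M-V/def2-TZVP//B3LYP-D3(BJ)/def2-SVP in the gas phase that comes to 38.5 kcal/mol.

The level of theory is the other quantity varied here, on unchanged geometries. The barrier in electronic energy above the reactant at its lowest located minimum in the gas phase, always with the saddle point and the minima on both sides as optimised at B3LYP-D3(BJ)/def2-SVP, comes to 40.6 kcal/mol at B3LYP-D3(BJ)/def2-SVP, 40.8 kcal/mol at M06-2X/6-311+G(d,p), 42.1 kcal/mol at M06-2X/6-31G(d), 41.6 kcal/mol at M06-2X/def2-TZVP and 40.6 kcal/mol at ωB97M-V/def2-TZVP. Two of these can be set directly beside the level used for the geometry. Set against B3LYP-D3(BJ)/def2-SVP, M06-2X/6-311+G(d,p)//B3LYP-D3(BJ)/def2-SVP moves the barrier, counted from the reactant at its lowest located minimum, by 0.2 kcal/mol, which counts as about the same, both in electronic energy in the gas phase. Set against B3LYP-D3(BJ)/def2-SVP, M06-2X/6-31G(d)//B3LYP-D3(BJ)/def2-SVP raises the barrier, counted from the reactant at its lowest located minimum, by 1.5 kcal/mol, both in electronic energy in the gas phase.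

The step leads on to its product. The step shows a reaction energy in electronic energy between the minima at the two ends of the path at ωB97M-V/def2-TZVP//B3LYP-D3(BJ)/def2-SVP in the gas phase that comes to 1.6 kcal/mol. The calculation also has a reaction energy in electronic energy between the minima at the two ends of the path at B3LYP-D3(BJ)/def2-SVP in the gas phase that comes to 4.5 kcal/mol. A further count yields a reaction energy in electronic energy between the separate, relaxed molecules of the two sides at ωB97M-V/def2-TZVP//B3LYP-D3(BJ)/def2-SVP in the gas phase that comes to 2.9 kcal/mol. The blind forecast of 9.0 kcal/mol for the reaction energy in electronic energy between the separate, relaxed molecules of the two sides at ωB97M-V/def2-TZVP//B3LYP-D3(BJ)/def2-SVP in the gas phase lies 6.1 kcal/mol over the calculated value.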